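Which bonds have to be made and broken in `Clc1ccc([C:4]#[N+:9][S-:2])cc1.c1cc([C:3]#[CH:5])co1>>Clc1ccc(-[c:4]2[n:9][s:2][cH:5][c:3]2-c2ccoc2)cc1`? C4-C3 and S2-C5 are the two bonds that form, and neither exists on the left side. No bond breaks outright. C4-N9 and C3-C5 stay in place and go down in order.

The step drawn here, read from left to right, is a 1,3-dipolar cycloaddition of a nitrile sulfide to an alkyne.

What is the first reactant? `[S-:2][N+:9]#[C:4]c1ccc(Cl)cc1` is the nitrile sulfide. Its reacting chain runs from C4 through N9 to S2. C4 is triply bonded to N9, N9 bears the formal positive charge, and S2 bears the formal negative charge.

What is the second reactant? `[CH:5]#[C:3]c1ccoc1` is the alkyne. Its two reacting atoms are C3 and C5, joined by a triple bond, and this is the only triple bond in the molecule.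

What sits on the reacting atoms? C4 carries a benzene ring, and that ring has a chlorine para to the ring carbon bonded to C4. N9 stands between C4 and S2 and carries no group of its own. S2 has N9 as its one neighbour. C3 carries a furan ring, attached through a ring carbon that is not bonded to the ring oxygen. C5 carries one hydrogen and no other group.

Which end of the alkyne goes to which end of the nitrile sulfide? As drawn, C4 becomes bonded to C3, the alkyne carbon with the furan ring. S2 becomes bonded to C5, the alkyne carbon with the hydrogen.

What does the product look like? The product `Clc1ccc(-[c:4]2[n:9][s:2][cH:5][c:3]2-c2ccoc2)cc1` holds a five-membered ring made of one sulfur, one nitrogen and three carbons. Reading round that ring from C4 gives N9, S2, C5 and C3, and the bond from C3 closes it back onto C4. The chlorophenyl group on C4 and the furan ring on C3 stand on neighbouring ring atoms. C5 keeps its hydrogen and lies between S2 and C3. The formal charges of the left side are gone from the drawing of the product. The benzene ring and the furan ring appear unchanged on both sides of the reaction, each still bonded to its original carbon.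

How far a bond has come means the share that it has made of its change in Wiberg bond order between the path's two ends; energies are electronic, at B3LYP-D3(BJ)/def2-SVP, in the gas phase, counted from the complex of the two partners. The step has a barrier of 16.8 kcal/mol and a reaction energy of -67.9 kcal/mol. The saddle point has C4-C3 at 2.39 Å (bond order 0.21) and S2-C5 at 2.51 Å (bond order 0.32). 22%: so far, on the mean, the two forming bonds have come at the saddle point; over 205 steps of the class, computed alike, the median is 18%, and the middle eight tenths run from 16% to 20%: this step lies over the upper end of that span. These steps split at their median reaction energy, -75.4 kcal/mol: the more downhill half has its saddle points at a median of 17%, the other half at 19%: in this class the bonds have come less far at the saddle points of the more downhill steps; this step is of the less downhill half. Its class beside two others computed alike, in the order of their median reaction energies; each gives that median and the median of how far the bonds have come at the saddle points: this step's own class, 205 steps: -75.4 kcal/mol, 18%; 36 steps of the kind a transfer of two hydrogens from an amine borane to an imine: -19.1 kcal/mol, 38%; 333 steps of the kind a cheletropic loss of carbon monoxide from a cyclic ketone to a diene: +28.4 kcal/mol, 58%. Within 2 points of the median of this step's class: there lie eight of ten or more of its steps, and so much a next step of the class has to allow for; less far the more downhill that next step is. B3LYP-D3(BJ)/def2-SVP puts this step's reaction energy too high: on the same geometries ωB97M-V/def2-TZVP gives -78.0 kcal/mol. At ωB97M-V/def2-TZVP the median reaction energy for this step's class would be about -83 kcal/mol in place of -75.4 kcal/mol.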